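Let us put the reaction on the board: `Br[C:9]([CH:5]=[CH2:8])=[CH2:7].c1coc(C[CH:3]=[O:1])c1>>Br[C:9]1=[CH:5][CH2:8][O:1][C@H:3](Cc2ccco2)[CH2:7]1`. Here the diene `[CH2:8]=[CH:5][C:9](=[CH2:7])Br` carries bromine on C9, an inner carbon, and its two ends are the methylene carbons C7 and C8. The aldehyde `[O:1]=[CH:3]Cc1ccco1` offers C3 and O1, and C3 bears a methylene group. On that methylene sits a 2-furyl group. In the other member, `O=CCCc1ccccc1`, that position holds a benzyl group.

We can read the bond changes off the drawing. C7-C3 and C8-O1 form, and C3-O1 drops to a single bond. C9-C5 rises to a double bond, while C7-C9 and C5-C8 drop to single bonds. The change touches neither a reacting atom nor a neighbour of one: it stands further off, one carbon beyond the neighbour of C3.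

What might so remote a change do? The forecaster reasoned that the furan ring would withdraw electrons inductively and make C3 a slightly better electrophile toward C7. It thought the extra saturated carbon of the benzyl member would pass on almost none of that effect. The forecaster also argued that the nearer furan ring should gain dispersion contact with the bromodiene, while the more flexible phenyl ring would pay a conformational price to do the same. The forecaster expected both effects to give the 2-furyl member the lower barrier, and it judged that neither effect would be large.

Now the energies: unless something else is named, an energy here is an electronic energy at ωB97M-V/def2-TZVP on geometries from B3LYP-D3(BJ)/def2-SVP in the gas phase and a barrier is counted from the separated molecules. The blind forecast that the 2-furyl member would have the lower barrier holds: the barrier in electronic energy above the separated molecules at ωB97M-V/def2-TZVP//B3LYP-D3(BJ)/def2-SVP in the gas phase for the benzyl member, 25.2 kcal/mol, is higher than that for the 2-furyl member, 22.4 kcal/mol. As for the size, the blind forecast of 1.5 kcal/mol for the gap by which the 2-furyl member would lie below the other, both barriers taken in electronic energy above the separated molecules at ωB97M-V/def2-TZVP//B3LYP-D3(BJ)/def2-SVP in the gas phase, came out 1.3 kcal/mol too small, which counts as a hit. Set side by side, the barrier in electronic energy above the separated molecules at ωB97M-V/def2-TZVP//B3LYP-D3(BJ)/def2-SVP in the gas phase of the 2-furyl member lies 2.8 kcal/mol below that of the benzyl member.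

We turn to the transition states. In each member the calculation has an endo transition state whose reacting atoms form a ring of six. A word on our measures: charges are IAO charges and bond orders are Wiberg bond orders in the IAO basis, at B3LYP-D3(BJ)/def2-SVP. We begin with C7-C3, the bond at the carbon that carries the changed chain, and then take C8-O1. How far has each bond come, and what charges sit on its atoms? The two members are about the same in the share of its change in bond order that C7-C3 has made, the share of its change in bond order that C8-O1 has made, the charge on C7, the charge on C8, the charge on C3 and the charge on O1, all at the transition state. As for the place on the path, the transition state is central in both members.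

Where does the step end? The ring closes with a reaction energy of -31.0 kcal/mol in electronic energy between the separate, relaxed molecules of the two sides at ωB97M-V/def2-TZVP//B3LYP-D3(BJ)/def2-SVP in the gas phase for the 2-furyl member. Beside it stands a reaction energy of -30.0 kcal/mol in electronic energy between the separate, relaxed molecules of the two sides at ωB97M-V/def2-TZVP//B3LYP-D3(BJ)/def2-SVP in the gas phase for the benzyl member.

Lastly we go back to the barrier: the barrier in electronic energy above the separated molecules at B3LYP-D3(BJ)/def2-SVP in the gas phase for the benzyl member, 19.3 kcal/mol, is higher than that for the 2-furyl member, 17.0 kcal/mol.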